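The forecaster could see the two drawn structures, the list of bonds that change, the method and the medium; it could see no energy, no distance and no bond order. The reactant `[CH2:2]=[CH:1][O:6][CH2:8][C:9]#[C:7]Oc1ccccc1` is a chain in which a vinyl group, C2 and C1, hangs on the ether oxygen O6. O6 is bonded to the methylene carbon C8, and C8 to the alkyne carbon C9, which is triply bonded to C7. C7 also carries the phenoxy group. In the product `[CH2:8]=[C:9]=[C:7]([CH2:2][CH:1]=[O:6])Oc1ccccc1` the new bond C2-C7 has formed and O6-C8 is broken. C1-O6 rises to a double bond, that of an aldehyde. C8-C9 rises to a double bond as well. C2-C1 drops to a single bond, and the triple bond C9-C7 is drawn double in the product, where C7, C9 and C8 make up an allene. At the transition state the reacting atoms C1, C2, C7, C9, C8 and O6 form a ring of six atoms.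

From these structures the forecaster reasoned that cleavage at the ether oxygen would run ahead of the closing of the carbon-carbon bond. It reasoned that the propargyl part would then carry partial positive charge, spread as far as C7. The oxygen substituent on C7 was expected to stabilise that charge, which should stretch the breaking bond and should leave the forming bond long. The same stabilisation should bring the barrier a little under that of an unsubstituted ether of this kind. The forecaster thought that the linear alkyne would lengthen both reacting distances further. It expected energy to be released, which should push the transition state toward the reactant side. Against this the forecaster judged that the cleavage would be well along while the closing would be incomplete, and it concluded that the position would be central.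

In the calculation the path runs in one stage. The optimised saddle point has a C2-C7 distance of 2.06 Å at the transition state. The forecast of 2.35 Å for C2-C7 came out 0.29 Å too long. The ether bond starts from an O6-C8 distance of 1.42 Å at the reactant end of the path and reaches an O6-C8 distance of 1.67 Å at the transition state. For this bond, the forecast of 2.02 Å for O6-C8 came out 0.35 Å too long.

The next question is how high the saddle point lies. On the convention, what follows is free energy (low modes after Grimme, 1 atm) at ωB97M-V/def2-TZVP on geometries from B3LYP-D3(BJ)/def2-SVP in the gas phase wherever nothing else is named, with each barrier counted from the minimum at the reactant end of the path. The rearrangement has a barrier in free energy (low modes after Grimme, 1 atm) above the minimum at the reactant end of the path at ωB97M-V/def2-TZVP//B3LYP-D3(BJ)/def2-SVP in the gas phase that comes to 27.6 kcal/mol. As to the height, the blind forecast of 27.0 kcal/mol for the barrier in free energy (low modes after Grimme, 1 atm) above the minimum at the reactant end of the path at ωB97M-V/def2-TZVP//B3LYP-D3(BJ)/def2-SVP in the gas phase came out 0.6 kcal/mol too low, which counts as a hit.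

What remains is where on the path the saddle point stands. Here the charges are IAO charges and the bond orders are of Wiberg's kind, in the IAO basis, at B3LYP-D3(BJ)/def2-SVP. By this count C2-C7 stands at 40% of its change in bond order at the transition state, and O6-C8 stands at 33% of its change in bond order. On this measure the guess that the cleavage would run ahead of the closing does not hold. Further, on average the two forming and breaking bonds stand at 37% of their change in bond order. On the position itself: the blind forecast that the transition state would be central does not hold: the transition state is early.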